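In `N#CC[C:6]#[CH:5].C[BH:4]C>>C[B:4](C)/[CH:5]=[CH:6]/CC#N`, C5-B4 and C6-H4 have to be made and B4-H4 has to be broken: what are the molecules on the two sides of this step, and what stands at the reacting atoms?

The step drawn here, read from left to right, is a hydroboration of an alkyne by a free monomeric borane, boron and hydrogen adding to one side over four centres.

Two molecules stand on the left. One reactant, `[CH:5]#[C:6]CC#N`, is a nitrile with a terminal alkyne: C5 is the end carbon of the alkyne and bears one hydrogen, and C6 is its inner carbon and bears a methylene group, which carries the cyano group. The other reactant, `C[BH:4]C`, is dimethylborane, in which B4 bears two methyl groups and H4. One molecule stands on the right: `C[B:4](C)/[CH:5]=[CH:6]/CC#N`, a vinylborane. C5-C6, a triple bond in the alkyne, is a double bond here. B4 now sits on the end carbon C5, and the former H4 sits on C6, the carbon with the methylene group. Across the double bond, as drawn, H4 stands cis to B4, and the methylene group stands trans to B4.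

Energies, geometries and harmonic frequencies alike come from B3LYP-D3(BJ)/def2-SVP, gas phase; in this class two molecules become one; the two reaction energies told here are taken between the separate, relaxed molecules of the two sides, as the product side's energy less the reactant side's. The electronic reaction energy of this step, -57.9 kcal/mol, becomes -53.4 kcal/mol with zero-point energy: the correction amounts to +4.5 kcal/mol. Joining two molecules into one turns part of their free motion into vibrations; each vibration holds zero-point energy even at absolute zero, and the product side carries more of that energy. Taking every class together, over 22,029 computed steps in which two molecules become one, none larger than 28 non-hydrogen atoms, the median correction is +4.5 kcal/mol, four in five from +3.4 kcal/mol to +5.6 kcal/mol; a step of an unknown class can go by this: add 4.5 kcal/mol to its electronic reaction energy, give or take 1.1 kcal/mol. That margin comes from the classes counted, most of them cycloadditions, and holds less often outside them. Within the class, over 104 counted steps, the correction has its median at +4.4 kcal/mol; +3.8 kcal/mol to +4.6 kcal/mol holds four of five; the step told here stands inside that range. For a further step of the class: add 4.4 kcal/mol to its electronic reaction energy to obtain the one with zero-point energy; margin 0.6 kcal/mol, that range's farthest reach from its median; a margin here is on the correction alone, not on the reaction energy's own accuracy. On this step the rule by the count of molecules gives -53.4 kcal/mol, which is the computed value to the tenth. With the class's median instead, -57.9 kcal/mol plus 4.4 kcal/mol makes -53.5 kcal/mol, 0.1 kcal/mol away from the computed -53.4 kcal/mol, inside the class's margin of 0.6 kcal/mol; on this step the rule by the count of molecules is the closer of the two.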